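Drawn: `COC[NH2+:5][BH3-:8].C1C[C:6](=[O:1])C1>>COC[NH:5][BH2:8].C1C[CH:6]([OH:1])C1`.

The step drawn here, read from left to right, is a transfer of two hydrogens from an amine borane to a carbonyl group.

On the left, N5 carries a methoxymethyl group, H5 and one further hydrogen, and B8 carries H8 and two further hydrogens. N5 bears the formal plus charge, B8 the formal minus charge, and a single bond joins the two. The partner is cyclobutanone, a ring of four carbons. Its carbonyl carbon C6 stands between two methylene groups and is double-bonded to O1. Now the changes. H8 passes from B8 to C6: B8-H8 breaks and H8-C6 forms. H5 passes from N5 to O1: H5-N5 breaks and H5-O1 forms. C6-O1 drops to a single bond. The products are cyclobutanol and an uncharged molecule in which N5 holds the methoxymethyl group and one hydrogen, and B8 holds two hydrogens.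

The level is B3LYP-D3(BJ)/def2-SVP throughout, and the kind of energy is electronic; nothing was optimised in a solvent model: the gas-phase geometries are kept, and the energy in such a model is computed on them as they are; barriers are heights above the separated molecules. For this step a barrier of 2.9 kcal/mol in the gas phase stands beside one of 7.5 kcal/mol in a conductor-like polarizable continuum model of toluene, a shift of +4.6 kcal/mol with the change of medium. Among the steps counted for the class, 62 in all, the median shift of the barrier is +5.3 kcal/mol; eight of ten lie between +4.6 kcal/mol and +5.9 kcal/mol; this step, itself counted, lies at the lower edge of that span. With a further step of the class in view, the estimate of the barrier in the conductor-like model of toluene is the value in the gas phase plus 5.3 kcal/mol, in most cases within 0.7 kcal/mol, the farthest that the span runs from its median; no error of a continuum model is in that margin, only the spread of the shift. Carried out on this step, the rule gives 2.9 kcal/mol plus 5.3 kcal/mol, that is 8.2 kcal/mol; in the conductor-like model of toluene the calculation finds 7.5 kcal/mol; the two lie 0.7 kcal/mol apart, inside the margin; the barrier in the gas phase, left as it is, lies 4.6 kcal/mol from the value computed in the conductor-like model of toluene.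

How often such an estimate holds was counted on some computed cases of the class; for further cases it may hold less often.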